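Notes to self, one step to keep straight: `[O:8]([C:3]1=[CH:4][C@H]2[C@H]([C@@]1(O)C)CC/C(=C\CC2(C)C)C=O)[CH2:9][CH:2]=[CH2:1]>>CC1(C)[C@H]2[C@@H:4]([C:3](=[O:8])[C@@]([C@@H]2CC/C(C=O)=C\C1)(C)O)[CH2:1][CH:2]=[CH2:9]`

On seeing these structures, the forecaster thought that the allyl group would shift from O8 to C4 in one concerted move. The forecaster pictured a transition state with bond breaking ahead of bond making. It expected C9-O8 to be clearly stretched, while C1-C4 would remain long.

For the barrier, the forecaster reasoned from the unsubstituted parent. Substitution at the enol ether should bring the barrier down a bit from that value. The five-membered ring around the enol double bond should do the same. The forecaster thought the hydroxyl group next to C3 might make a weak contact with O8 and help polarise the breaking bond, but that effect should be small. The forecaster argued that the substituted C4 next to the ring-fusion carbon should delay C1-C4 formation slightly. That should offset part of the gain. The forecaster concluded that the barrier should land somewhat under the parent's value.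

Now what the drawing itself gives. In the reactant, O8 links C3 to the allyl chain C9, C2, C1, and C3 and C4 share the enol double bond. In the product, O8 is the ketone oxygen on C3, C1 is bonded to C4, and C2 and C9 share the terminal double bond. So C1-C4 forms and C9-O8 breaks. C3-C4 falls to a single bond and O8-C3 becomes double. C2-C9 becomes a double bond and C1-C2 becomes single.

Read left to right, the step is the Claisen rearrangement of an allyl enol ether.

The source of both energies and geometries is a neural network potential named OrbMol v2.

Convention for these notes: energies are gas-phase electronic energy, counted from the reactant-side minimum.

For the step as a whole, the calculation yields a -17.9 kcal/mol reaction energy between the minima at either end. For the climb itself, it reports a barrier that comes to 31.6 kcal/mol. The blind forecast of 27.0 kcal/mol for the barrier turned out 4.6 kcal/mol too low. A single initial conformer underlies the barrier.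

Next, the bonds at the saddle point. Bond orders are Wiberg's, taken from GFN2-xTB. The two bonds that form and break appear there as C1-C4 with a bond order of 0.33 at the saddle and C9-O8 with a bond order of 0.44. Around the enol carbon, the computed structure has C3-C4 with a bond order of 1.44 and O8-C3 with a bond order of 1.39. In the allyl part, it has C2-C9 with a bond order of 1.38 and C1-C2 with a bond order of 1.54.

Now the lengths. For scale, the product has C1-C4 at 1.54 Å at the path's end. The saddle point has C1-C4 at 2.22 Å at the transition state. The guess of 2.30 Å for C1-C4 lay 0.08 Å too long.

On the carbon-oxygen side, the reactant has C9-O8 measuring 1.42 Å at the reactant end of the path. The saddle point has C9-O8 at 1.90 Å at the saddle point. The forecast of 1.95 Å for C9-O8 came out 0.05 Å too long. The potential was built to copy ωB97M-V/def2-TZVPD. The energy of the saddle point was lowered by three tenths of a kcal/mol, to agree with DFT on like steps.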